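`C[Se@:8]([CH2:4][CH3:9])=[O:7]`

A methyl group, an ethyl group and a doubly bonded oxygen, O7, sit on the selenium atom Se8 in the reactant of `C[Se@:8]([CH2:4][CH3:9])=[O:7]>>[CH2:9]=[CH2:4].C[Se:8][OH:7]`. The step drawn here, read from left to right, is a selenoxide syn elimination. Within the ethyl group, C4 is the methylene carbon bonded to Se8, and C9 is the methyl end that carries H9. Neither C4 nor C9 bears a substituent other than hydrogen. The reactant side is the single molecule `[CH3:9][CH2:4][Se@@:8](C)=[O:7]`. The product side holds two molecules: ethene, `[CH2:9]=[CH2:4]`, built from C9 and C4, and the selenenic acid `C[Se:8][OH:7]`, in which the former H9 sits on O7. The new bond on the product side is H9-O7. The bonds H9-C9 and C4-Se8 are gone. In the same step, C9-C4 rises to a double bond and Se8-O7 drops to a single bond. At the transition state, Se8, C4, C9, H9 and O7 form a ring of five atoms. Everything here is at B3LYP-D3(BJ)/def2-SVP in the gas phase, the geometries and harmonic frequencies too; for both reaction energies the reactant side's energy is taken off the product side's: a difference between the separate, relaxed molecules of the two sides; the class is one in which one molecule becomes two; free energies are for ideal gases at 298.15 K, each species at 1 atm. The correction of this step is -13.1 kcal/mol: its reaction energy is 4.7 kcal/mol in electronic energy and -8.4 kcal/mol in free energy. One molecule ends as two, so vibration has turned into free motion: the entropy term alone comes to -11.4 kcal/mol; the rest of the correction, -1.7 kcal/mol, is zero-point energy and thermal enthalpy. Class aside, over 8,144 computed steps in which one molecule becomes two, none larger than 24 non-hydrogen atoms, around a median of -15.1 kcal/mol, four in five of the corrections lie from -17.1 kcal/mol to -13.3 kcal/mol; a step of an unknown class can go by this: take 15.1 kcal/mol off its electronic reaction energy, give or take 2.0 kcal/mol. That margin comes from the steps counted, most of which lose a small molecule, and does not hold for every class: many steps that split a molecule take off about 18 kcal/mol. Narrowed to this class (106 counted steps) the median correction is -15.1 kcal/mol and four in five fall between -16.4 kcal/mol and -14.1 kcal/mol; this step lies over that range. On a further step of the class the estimate of the reaction energy in free energy is its electronic reaction energy less 15.1 kcal/mol, give or take 1.3 kcal/mol (how far that range reaches from its median); such a margin covers the correction alone and says nothing of how accurate either reaction energy is. For this step the count of molecules alone leads to -10.4 kcal/mol, the calculation to -8.4 kcal/mol: a gap of 2.0 kcal/mol, inside the count's margin of 2.0 kcal/mol. With the class known, 4.7 kcal/mol less 15.1 kcal/mol comes to -10.4 kcal/mol, which leaves 2.0 kcal/mol to the computed -8.4 kcal/mol, outside the class's margin of 1.3 kcal/mol; of the two rules neither lands nearer.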